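What has to be made and broken in `CO[C:5]1=[C:7](OC)[CH2:4][C:1](=O)[O:6][CH2:2]1>>CO[C:5]([C:7](OC)=[CH2:4])=[CH2:2].O=[C:1]=[O:6]`? The bonds C4-C1 and C2-O6 break. C4-C7 rises to a double bond, C5-C2 rises to a double bond, O6-C1 rises to a double bond, and C7-C5 drops to a single bond. The ring as drawn has six atoms, C5, C7, C4, C1, O6 and C2, with a methoxy group on each of C5 and C7 and a carbonyl oxygen on C1. C1 and O6 leave with that oxygen as `O=C=O`, and the chain of C2, C5, C7 and C4 remains as `C=C(OC)C(=C)OC`. The step drawn here, read from left to right, is a retro-hetero-Diels-Alder loss of carbon dioxide from a 3,6-dihydro-2-pyranone to a diene.

A barrier is a barrier at some level, and a sceptic wants to know which one before anything else. The saddle point and the minima on both sides were optimised at B3LYP-D3(BJ)/def2-SVP, and every other level here is a single point on those geometries. Three things are open. How high is the barrier? What is the energy balance between the separate molecules? How far do these two numbers differ from level to level? Barriers are counted from the reactant at its lowest located minimum; unless something else is named they are given in electronic energy, in the gas phase, at B3LYP-D3(BJ)/def2-SVP. For the climb, the calculation finds a barrier in electronic energy above the reactant at its lowest located minimum at B3LYP-D3(BJ)/def2-SVP in the gas phase that comes to 32.0 kcal/mol. The balance of the step comes out as a -6.0 kcal/mol reaction energy in electronic energy between the separate, relaxed molecules of the two sides at B3LYP-D3(BJ)/def2-SVP in the gas phase.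

A sceptic asks a second level next. Its answer for the climb is a barrier in electronic energy above the reactant at its lowest located minimum at B3LYP/6-31G(d)//B3LYP-D3(BJ)/def2-SVP in the gas phase that comes to 31.3 kcal/mol. For the balance it yields a -8.8 kcal/mol reaction energy in electronic energy between the separate, relaxed molecules of the two sides at B3LYP/6-31G(d)//B3LYP-D3(BJ)/def2-SVP in the gas phase. How far does that climb lie from the one on the optimisation level? In electronic energy in the gas phase, the change from B3LYP-D3(BJ)/def2-SVP to B3LYP/6-31G(d)//B3LYP-D3(BJ)/def2-SVP moves the barrier, counted from the reactant at its lowest located minimum, by 0.7 kcal/mol, which counts as about the same.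

A third level remains to be asked. Here the climb stands as a barrier in electronic energy above the reactant at its lowest located minimum at M06-2X/def2-TZVP//B3LYP-D3(BJ)/def2-SVP in the gas phase that comes to 37.9 kcal/mol. The balance of the step reads as a -7.7 kcal/mol reaction energy in electronic energy between the separate, relaxed molecules of the two sides at M06-2X/def2-TZVP//B3LYP-D3(BJ)/def2-SVP in the gas phase. And what separates this climb from the one on the optimisation level? In electronic energy in the gas phase, the change from B3LYP-D3(BJ)/def2-SVP to M06-2X/def2-TZVP//B3LYP-D3(BJ)/def2-SVP raises the barrier, counted from the reactant at its lowest located minimum, by 5.9 kcal/mol.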